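Reaction to keep in mind: `C(CC[C@H](n1cc(C(=O)Nc2ccccc2)nc1)[C@@:7]([O-:4])([NH2+:8]CCC)OCC(F)(F)F)C.[c:11]1(cccc[nH:9]1)=[O:2]>>[OH:4][C@@:7]([NH:8]CCC)([C@H](CCCC)n1cnc(c1)C(Nc1ccccc1)=O)OCC(F)(F)F.c1[n:9][c:11]([OH:2])ccc1`.

The forecaster thought first of the pyridone as a two-point shuttle. As drawn, the step is a proton relay by way of 2-pyridone which converts a zwitterionic tetrahedral adduct into the neutral one.

Reading the drawing: C7 carries O4 with a negative charge, N8 with a positive charge, the trifluoroethoxy oxygen, and the carbon that bears the butyl chain and the imidazole ring. N8 holds a propyl group and two hydrogens, one of them H8. The pyridone is a six-membered ring. H9 sits on N9, and O2 is double-bonded to C11. Bonds O4-H9 and H8-O2 form; N8-H8 and N9-H9 break. In the products O4 is a neutral hydroxyl oxygen, N8 is neutral, and O2 bears the former H8.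

The forecaster reasoned that this charge separation would be very poorly stabilised in the gas phase. Undoing it should release a great deal of energy even after paying for the loss of what the forecaster mistook for the pyridone's preferred tautomer; in the gas phase the hydroxy form is in fact slightly more stable. The forecaster judged that the step should therefore be strongly downhill. Both protons should be pulled toward their acceptors in the pre-organised partners. Little heavy-atom reorganisation should be needed. The forecaster inferred its barrier from that picture.

The forecaster expected H9 to leave N9 for O4 well ahead of the other proton. That transfer should put negative charge on O2. This developing charge should then draw H8 from N8. At the transition state H8 should belong mainly to N8. The N8-H8 bond should be stretched beyond its normal length. The H8-O2 distance should be short for a weak contact. It should also be clearly longer than a finished hydroxyl bond.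

The source of the structures and energies is a neural network potential named OrbMol v2. For the energies: barriers count from the path's first minimum, in gas-phase electronic energy; at the reactant end the molecules form one complex. The computation yields a barrier of 10.4 kcal/mol. The blind guess of 3.0 kcal/mol for the barrier lies 7.4 kcal/mol under the calculated value. Beside the barrier comes a reaction energy of 2.4 kcal/mol from one end of the path to the other, where the products stay together as one complex. At this level, and between these two complexes, the guess of a strongly downhill step does not hold. The start is one located arrangement of the partners, in one conformer, which need not be the lowest.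

Geometry now. The proton on N9 shows an N9-H9 separation of 1.04 Å at the path's start, then N9-H9 at 1.34 Å in the transition state. Its bond to O4 has O4-H9 at 1.15 Å at the transition state, next to O4-H9 at 0.99 Å in the path's last minimum. Bond orders are Wiberg values, by GFN2-xTB. For this proton the saddle point has an N9-H9 bond order of 0.37 in the transition state and an O4-H9 bond order of 0.50. The two carbon-oxygen bonds of the relay show a C7-O4 bond order of 1.12 and an O2-C11 bond order of 1.35.

H8 shows an N8-H8 distance of 1.06 Å at the path's start, then N8-H8 at 1.14 Å at the saddle. The guess of 1.15 Å for N8-H8 is 0.01 Å longer than the calculated value. Its bond orders give an N8-H8 bond order of 0.63 and an H8-O2 bond order of 0.26. On the O2 side the computation shows H8-O2 measuring 1.00 Å at the path's product end. Beside it stands H8-O2 at 1.40 Å at the saddle. The guess of 1.40 Å for H8-O2 is exactly the calculated value. The potential imitates ωB97M-V with def2-TZVPD. To match DFT on steps of this kind, the energy of the saddle point was lowered by three tenths of a kcal/mol. Zero-point energy is left out of the electronic energies, while a hydrogen moves in this step.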